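`[H]/[C-:7]=[N+:9]1\CC[C:4]1=O.C=[CH2:6]`

Start with the ring of five atoms in which everything happens: C7, N9, C4, C6 and H6. In the first reactant, `[H]/[C-:7]=[N+:9]1\CC[C:4]1=O`, the atoms C7, N9 and C4 are already joined in a row. C7 is the carbon outside the four-membered ring, drawn with a negative charge and a double bond to the positively charged N9, and C4 is the carbonyl carbon of that ring. The other reactant is ethylene, `C=[CH2:6]`, which brings C6 and the hydrogen H6 on it. When the two meet, C6 faces C4 and H6 faces C7, so the five atoms make a closed loop.

The product, `C=[CH:6][C:4](=O)CC[N:9]=[CH2:7]`, says what has to be done inside that loop. The C6-H6 bond breaks, and the C7-H6 bond forms in its place. The C4-C6 bond forms, which puts a vinyl group on the carbonyl carbon. The C4-N9 bond breaks, so the four-membered ring opens into a chain with a ketone at one end and an imine at the other.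

That leaves several questions open. How high is the climb? Where on the path does the transition state lie? Does the hydrogen move while the new carbon-carbon bond is made, or are these separate events? And when does the four-membered ring open?

Two conventions are needed for what comes next: unless something else is named, an energy here is an electronic energy at B3LYP-D3(BJ)/def2-SVP in the gas phase, and a barrier is counted from the complex of the two partners; and bond orders are Wiberg bond orders in the IAO basis.

The place to look on the way up is the pair of contacts across the loop, from H6 to C7 and from C6 to C4, alongside the two old bonds. The calculation shows that 26% into the stretch of the path in which the bonds change, the electronic energy at B3LYP-D3(BJ)/def2-SVP in the gas phase stands at 27.4 kcal/mol above the complex of the two partners; C7-H6 is 1.85 Å long (bond order 0.11), C4-C6 is 2.20 Å long (0.17), C6-H6 is 1.11 Å long (0.82), C4-N9 is 1.59 Å long (0.76).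

How high is the top? The calculation gives a barrier of 39.7 kcal/mol in electronic energy above the complex of the two partners at B3LYP-D3(BJ)/def2-SVP in the gas phase. On the same geometries it gives a barrier of 47.7 kcal/mol in electronic energy above the complex of the two partners at ωB97M-V/def2-TZVP//B3LYP-D3(BJ)/def2-SVP in the gas phase. As for its location, the transition state comes at 46% of the stretch of the path in which the bonds change, and judged by how far the bond changes have come, the transition state is central.

Now the question of sequence. For the hydrogen and the new carbon-carbon bond, the calculation finds that along the path C4-C6 and C7-H6 change together. For the ring bond, it finds that along the path C4-C6 changes before C4-N9.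

What is left to check is the state of the four-membered ring once H6 has settled on C7. Past the top, the calculation shows that 76% into the stretch of the path in which the bonds change, the electronic energy at B3LYP-D3(BJ)/def2-SVP in the gas phase stands at -10.0 kcal/mol above the complex of the two partners; C7-H6 is 1.10 Å long (bond order 0.92), C4-C6 is 1.58 Å long (0.94), C6-H6 is 2.38 Å long (0.01), C4-N9 is 1.81 Å long (0.39).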